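Which bonds have to be made and broken in `O=C1CC[N+:2](=[CH2:9])[N-:5]1.CC(=O)O[CH:7]=[CH2:8]>>CC(=O)O[C@H:7]1[CH2:9][N:2]2CCC(=O)[N:5]2[CH2:8]1`?

As drawn, from left to right, this step is a 1,3-dipolar cycloaddition of an azomethine imine to an alkene.

Two bonds form, C9-C7 and N5-C8, and none breaks as drawn. C9-N2 drops to a single bond, and C7-C8 drops to a single bond.

One partner, `[CH2:9]=[N+:2]1CCC(=O)[N-:5]1`, is a five-membered ring of N2, N5, a carbonyl carbon and two methylene carbons. N2 carries the positive charge and a double bond to C9, a methylene end outside the ring. N5 carries the negative charge and is bonded to the carbonyl carbon. The other partner, `[CH2:8]=[CH:7]OC(C)=O`, is vinyl acetate: C7 bears the acetoxy group and one hydrogen, and C8 is a methylene end.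

In the product, `CC(=O)O[C@H:7]1[CH2:9][N:2]2CCC(=O)[N:5]2[CH2:8]1`, both formal charges are gone. A new five-membered ring of N2, C9, C7, C8 and N5 shares the atoms N2 and N5 with the old ring. C7 is drawn as a stereocentre.

Barriers are told in electronic energy, at B3LYP-D3(BJ)/def2-SVP; every structure stays as optimised in the gas phase; a solvent model changes the energy alone; the zero of every barrier is the separated molecules.

In a conductor-like polarizable continuum model of acetonitrile this step's barrier is 10.5 kcal/mol; in the SMD (solvation model based on density) continuum model of acetonitrile it is 9.4 kcal/mol; that makes a shift of -1.1 kcal/mol.

In the class as counted, 247 steps, this change of model moves the barrier by -0.7 kcal/mol in the median; -1.2 kcal/mol to -0.4 kcal/mol covers eight of ten steps; this step belongs to those counted and lies within that span.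

Where a further step of this class comes in, the estimate of the barrier in the SMD model of acetonitrile is the value in the conductor-like model of acetonitrile less 0.7 kcal/mol, in most cases within 0.5 kcal/mol, the farthest that the span runs from its median; the margin tells how well the one model's barrier can stand in for the other's, nothing on either model's accuracy; more than half of the median shift is margin here (0.5 kcal/mol of 0.7 kcal/mol): the direction carries to a further step, the size much less so.

On the present step 10.5 kcal/mol less 0.7 kcal/mol comes out at 9.8 kcal/mol, and the calculation in the SMD model of acetonitrile has 9.4 kcal/mol, and that leaves 0.4 kcal/mol, inside the margin; with nothing taken off the gap would be 1.1 kcal/mol.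

How often such an estimate holds was counted on some computed cases of the class; for further cases it may hold less often.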